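Start with what you can read off the drawing: which groups sit where. The reactant is the ketone `CC(C)(C)[C@@H:8]1[CH2:6][C:3](=O)[CH2:9]1`, and its ring has four carbons: C8, C6, C3 and C9. C8 carries a tert-butyl group and one hydrogen. C3 is the carbonyl carbon: it carries the oxygen and no hydrogen. C6 and C9 are the two methylene carbons, each with two hydrogens and no other group. What links them? C6 stands between C8 and C3, and C9 stands between C3 and C8. Each methylene carbon therefore has the carbonyl carbon on one side and the carbon with the tert-butyl group on the other.

Here is the whole change as drawn: `CC(C)(C)[C@@H:8]1[CH2:6][C:3](=O)[CH2:9]1>>CC(C)(C)[CH:8]=[CH2:9].O=[C:3]=[CH2:6]`. As drawn, from left to right, this step is a [2+2] cycloreversion of a cyclobutanone to a ketene and an alkene.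

Now take it bond by bond, as you would with a pencil. Which bonds go? C6-C8 breaks, and C9-C3 breaks. These two ring bonds share no atom. And the other two ring bonds? C6-C3 rises to a double bond, and C8-C9 rises to a double bond. Count what you have: two bonds break, and no bond forms between atoms that were apart.

Which atoms leave with which? C3 and C6 make up the ketene `[CH2:6]=[C:3]=O`: C3 still carries its oxygen, and C6 is the methylene end, with its two hydrogens. C8 and C9 make up the alkene `[CH2:9]=[CH:8]C(C)(C)C`: C8 still carries the tert-butyl group and its hydrogen, and C9 is the methylene end.

Look once more at the ends of the breaking bonds. C6-C8 has the carbon with the tert-butyl group at one end and a methylene carbon at the other. C9-C3 has the carbonyl carbon at one end and a methylene carbon at the other. You now have the step in front of you, and one question remains: how far have the breaking bonds come at the saddle point, and where does that stand among steps of this kind?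

At B3LYP-D3(BJ)/def2-SVP in the gas phase: electronic energies, counted from the minimum at the reactant end of the path; a bond's progress is the share made of its change in Wiberg bond order between the path's two ends. 50.4 kcal/mol up to the saddle point, +22.7 kcal/mol from end to end of the path. The saddle point has C6-C8 at 2.61 Å (bond order 0.29) and C9-C3 at 1.73 Å (bond order 0.63). At the saddle point the two breaking bonds have come 53% of their way on the mean; its class, 32 steps computed alike, has a median of 52%, with eight of ten from 49% to 56%: this step lies inside that span. Cut in two at their median reaction energy, +22.7 kcal/mol, these steps part so: the less uphill half has its saddle points at a median of 51%, the other half at 52%: in this class the two halves do not part clearly; this step is of the less uphill half. From class to class: of the 87 classes computed alike, the third whose median reaction energies are the most downhill (-107.9 kcal/mol to -31.5 kcal/mol) has its classes' saddle points at a median of 27%, the middle third 39%, the third at the uphill end (-9.5 kcal/mol to +39.7 kcal/mol) 51%; this step's class, at +22.7 kcal/mol, is of the last third; for related steps textbooks know this direction, the more downhill the earlier the saddle point, as the Hammond postulate. Of every 100 steps of this step's class 97 have the bond in C6-C8's place further along at the saddle point, 0 the one in C9-C3's place, and in 3 the two are level or no call can be made; in this step C6-C8 is the further along.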